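The methoxymethyl member: `COC(=O)[N-:7][N+:9](C)=[CH2:8].COC[C:3]#[CH:1]>>COC[C:3]1=[CH:1][N:7](C(=O)OC)[N:9](C)[CH2:8]1`. The dimethoxyboryl member: `COC(=O)[N-:7][N+:9](C)=[CH2:8].COB(OC)[C:3]#[CH:1]>>COB(OC)[C:3]1=[CH:1][N:7](C(=O)OC)[N:9](C)[CH2:8]1`. The two reactions shown share their class: either one, taken from left to right as drawn, is a 1,3-dipolar cycloaddition of an azomethine imine to an alkyne.

The single change between the two structures is the group on C3: the methoxymethyl member carries a methoxymethyl group there, joined to C3 through its methylene carbon, and the dimethoxyboryl member carries a dimethoxyboryl group, joined to C3 through boron, which bears two methoxy groups. On the left-hand side of each reaction stand two separate molecules. One is the azomethine imine, common to the two members: C8 is a methylene end doubly bonded to N9, N9 bears a methyl group and a positive formal charge, and N7, bonded to N9, bears a negative formal charge and a methoxycarbonyl group. The other is the alkyne, with C1 as its terminal carbon and C3 as its substituted carbon. On the right-hand side of each reaction stands one molecule, which contains a five-membered ring of three carbon atoms and two nitrogen atoms. That side has two bonds that the left-hand side has not: C8-C3 and N7-C1. C8-N9, a double bond on the left, is a single bond on the right; C3-C1, a triple bond on the left, is a double bond on the right. The formal charges on N9 and N7 are gone. On each side the changed group sits directly on C3, one of the atoms whose bonds change: on the left on a carbon of the triple bond, on the right on a ring carbon of the double bond.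

The four reaction energies are computed at B3LYP-D3(BJ)/def2-SVP for the gas phase; the structures of reactants and products were optimised once, at B3LYP-D3(BJ)/def2-SVP, and their harmonic frequencies come from that level too; two reaction energies within 1.0 kcal/mol of each other are too close to call; otherwise the more negative one is named as the lower; for both members the reaction energy is taken between the separate, relaxed molecules of the two sides, right-hand side less left-hand side; in the zero-point-corrected energy each molecule's electronic energy is raised by the zero-point energy of its harmonic vibrations. In electronic energy the methoxymethyl member shows a reaction energy of -70.8 kcal/mol, the dimethoxyboryl member one of -62.9 kcal/mol: a difference of 7.9 kcal/mol, and the methoxymethyl member lies lower. Taken in the zero-point-corrected energy, the reaction energy is -66.4 kcal/mol in the methoxymethyl member's case and -58.5 kcal/mol in the dimethoxyboryl member's; the methoxymethyl member's reaction energy is the lower of the two, by 7.9 kcal/mol. Subtracting the methoxymethyl member's reaction energy from the dimethoxyboryl member's gives the energy of a formal exchange: the dimethoxyboryl member's reaction forwards, the methoxymethyl member's backwards. The step from electronic energy to the zero-point-corrected energy changes the reaction energy of the methoxymethyl member by +4.4 kcal/mol and that of the dimethoxyboryl member by +4.4 kcal/mol; the difference is +7.9 kcal/mol both times: unchanged to the tenth. The count for this class covers 263 pairs built from 257 reactions: a reaction energy shifts by 4.4 kcal/mol in the median, a difference by 0.1 kcal/mol (sizes only); eight in ten differences change by 0.3 kcal/mol at most; ranking is possible in electronic energy for 197 pairs: in the zero-point-corrected energy the ranking comes out the same in 194, opposite in none, too close to call in 3; this pair was itself counted for the class. On a further pair from this class, take the difference in the zero-point-corrected energy to be its value in electronic energy: within 0.3 kcal/mol of that value eight times out of ten; the ranking is kept in 194 of 197 ranked pairs; one reaction energy alone shifts by 4.4 kcal/mol in the median, at least double the 0.1 kcal/mol of a difference; what is measured is the change of the kind of energy, not the error of the harmonic treatment. The rule holds exactly here: the difference is the same to the tenth at both settings; in electronic energy as in the zero-point-corrected energy, the lower reaction energy belongs to the methoxymethyl member.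

How often such an estimate holds was counted on some computed cases of the class; for further cases it may hold less often.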